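`O=[N+]([O-])c1cccc([C@H:7]2[CH:1]=[CH:4][CH2:5][S:9]2(=O)=O)c1`

The bonds to be made and broken all lie among C7, C1, C4, C5 and S9 in this labelled reaction: `O=[N+]([O-])c1cccc([C@H:7]2[CH:1]=[CH:4][CH2:5][S:9]2(=O)=O)c1>>O=[N+]([O-])c1cccc(/[CH:7]=[CH:1]\[CH:4]=[CH2:5])c1.O=[S:9]=O`. As drawn, from left to right, this step is a cheletropic loss of sulfur dioxide from a 3-sulfolene to a diene.

Start with the reactant, a cyclic sulfone. Its five-membered ring is made of C7, C1, C4, C5 and S9. S9 carries two oxygens and is bonded to two carbons, C7 and C5. C1 and C4 are joined by the one carbon-carbon double bond of the ring, and each of them bears one hydrogen. C5 is a methylene carbon, with two hydrogens and nothing else. C7 bears one hydrogen and a benzene ring, and that benzene ring has a nitro group in the meta position. C7 is also a stereocentre, drawn as one configuration. The two carbons on sulfur are therefore different: C7 has the aryl group and C5 has none.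

Two bonds break, C7-S9 and C5-S9. S9 leaves with its two oxygens as sulfur dioxide, bonded to no carbon. In the carbon chain, C7-C1 rises to a double bond, C4-C5 rises to a double bond, and C1-C4 drops to a single bond. The product is an open-chain diene with a methylene end at C5. C7 now bears the aryl group and one hydrogen and is no longer a stereocentre, and the aryl group and C4 are drawn cis across C7-C1. No bond of the benzene ring or the nitro group changes.

Geometries from B3LYP-D3(BJ)/def2-SVP; on them electronic energies in the gas phase, barriers from the reactant at its lowest located minimum. The barrier of this step: 31.8 kcal/mol at M06-2X/def2-TZVP; 34.5 kcal/mol at ωB97M-V/def2-TZVP; the move, +2.7 kcal/mol. For that change the class's median is +2.1 kcal/mol over 477 steps computed alike; eight of ten lie between +1.7 kcal/mol and +2.7 kcal/mol; this step lies at the upper edge of that span. What to allow for on a next step of this class computed alike: 0.6 kcal/mol around the barrier at M06-2X/def2-TZVP with the class's median added, as in eight of ten or more of these steps. Tried on this step: 33.9 kcal/mol expected, 34.5 kcal/mol found at ωB97M-V/def2-TZVP: off by 0.6 kcal/mol, inside the allowance.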